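Put yourself where the forecaster stood. It had the structures, the bonds that change, the level and the medium in front of it, and it had no number from the calculation. You can start from the same place, so let us read the drawing together. Here is the step as drawn: `N#Cc1ccc([N:1]=[N+:4]=[N-:3])cc1.C[C:2]#[C:7]c1ccoc1>>C[c:2]1[n:1](-c2ccc(C#N)cc2)[n:4][n:3][c:7]1-c1ccoc1`.

The step drawn here, read from left to right, is a 1,3-dipolar cycloaddition of an azide to an alkyne.

Partner A is `N#Cc1ccc([N:1]=[N+:4]=[N-:3])cc1`, which bears N1, N3 and N4, and partner B is `C[C:2]#[C:7]c1ccoc1`, which bears C2 and C7. What can you read off these structures? N1 carries the benzene ring with the cyano group, and N3 is the terminal nitrogen. C2 carries the methyl group, and C7 carries the furan ring. Two bonds form, N1-C2 and N3-C7, and the product has a five-membered ring.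

What did the forecaster make of this? The forecaster reasoned that the cyano group would draw electron density from N1 and lower the acceptor orbital of the azide. It reasoned that the furan ring would raise the donor orbital of the alkyne. Both partners are drawn linear at the reacting atoms, and the forecaster argued that both would have to bend appreciably. It also expected a cost from lost conjugation in the alkyne. The forecaster judged the barrier by balancing this electronic help against those costs.

Now the lengths. The forecaster mistook N3 for the more nucleophilic end, which in an azide is the substituted nitrogen, N1. From that mistaken premise, it reasoned that the furan ring would polarise the alkyne so that C7 would be the better partner for N3. It expected N3-C7 to be the shorter of the two forming bonds at the transition state. It expected the aryl group on N1 and the methyl group on C2 to keep N1-C2 the longer one. And the look of the transition state? The forecaster concluded that the transition state would be central, since the step should release a great deal of energy.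

Now turn to the calculation. What kind of path does it trace? The path runs in one stage.

How far apart are the reacting atoms at the top of that path? The optimised structure has an N1-C2 distance of 2.30 Å at the transition state. The forecast of 2.25 Å for N1-C2 came out 0.05 Å too short, which counts as a hit. Take the other new bond next, where the calculation has an N3-C7 distance of 2.11 Å. The forecast of 2.15 Å for N3-C7 came out 0.04 Å too long, which counts as a hit. For scale, the path ends with an N1-C2 distance of 1.37 Å at the product end of the path and an N3-C7 distance of 1.37 Å.

Distances are one measure, and bonding is another. By bond order is meant the Wiberg bond order in the IAO basis, by charge the IAO charge, at B3LYP-D3(BJ)/def2-SVP. How far have the new bonds come? You find a bond order of 0.23 for N1-C2 at the transition state beside a bond order of 0.32 for N3-C7. Inside the two partners, the same structure has a bond order of 1.40 for N1-N4, a bond order of 2.12 for N4-N3 and a bond order of 2.39 for C2-C7. Put the new bonds on a scale from start to finish: N1-C2 stands at 19% of its change in bond order, and N3-C7 stands at 25% of its change in bond order. The two forming bonds have made 22% of their change in bond order on average. The same structure has a synchronicity of 0.86 at the transition state. The blind forecast that the transition state would be central does not hold: this is an early transition state.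

What about charge passing between the partners? Partner B has given up 0.08 e of charge at the transition state, and partner A has taken up 0.08 e of charge at the transition state. And the frontier orbitals? The gap from the HOMO of partner A to the LUMO of partner B at B3LYP-D3(BJ)/def2-SVP, 6.6 eV, is larger than the gap from the HOMO of partner B to the LUMO of partner A at B3LYP-D3(BJ)/def2-SVP, 4.0 eV.

Now you need energies. The level is ωB97M-V/def2-TZVP//B3LYP-D3(BJ)/def2-SVP in the gas phase, the energies are given in enthalpy and a barrier is counted from the separated molecules, unless something else is named. What does it cost to bring the two partners into the shape of the transition state, and what comes back? The 19.1 kcal/mol of electronic energy to distort partner A, the 11.7 kcal/mol of electronic energy to distort partner B and the electronic interaction energy of -15.5 kcal/mol between them add up to the barrier of 15.3 kcal/mol in electronic energy above the separated molecules at B3LYP-D3(BJ)/def2-SVP in the gas phase. Across the whole step, you have a reaction energy of -66.2 kcal/mol in enthalpy between the separate, relaxed molecules of the two sides at ωB97M-V/def2-TZVP//B3LYP-D3(BJ)/def2-SVP in the gas phase.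

So how high is the climb? The barrier in enthalpy above the separated molecules in the gas phase, always with the saddle point and the minima on both sides as optimised at B3LYP-D3(BJ)/def2-SVP, comes to 15.7 kcal/mol at B3LYP-D3(BJ)/def2-SVP, 21.3 kcal/mol at B3LYP/6-31G(d), 16.1 kcal/mol at PBE0-D3(BJ)/def2-SVP, 23.7 kcal/mol at ωB97X-D/def2-TZVP and 21.6 kcal/mol at ωB97M-V/def2-TZVP. The blind forecast of 26.0 kcal/mol for the barrier in enthalpy above the separated molecules at ωB97M-V/def2-TZVP//B3LYP-D3(BJ)/def2-SVP in the gas phase came out 4.4 kcal/mol too high.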